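A forecaster looking at this step had the drawn structures, the bonds that change, the level of theory, the medium and the question put to it; no number of the calculation was in view. The step is `COC(=O)C[N+:9](=[CH2:4])[O-:5].[CH2:1]=[CH2:6]>>COC(=O)C[N:9]1[CH2:4][CH2:1][CH2:6][O:5]1`. The step drawn here, read from left to right, is a 1,3-dipolar cycloaddition of a nitrone to an alkene. Partner A is `[CH2:4]=[N+:9]([O-:5])CC(=O)OC`, which bears C4, O5 and N9, and partner B is `[CH2:1]=[CH2:6]`, which bears C1 and C6.

Partner A carries a methylene end at C4, double-bonded to the positively charged N9, and the negatively charged O5 sits on the same nitrogen. The third substituent on N9 is a methylene bearing the ester group. Partner B is a plain alkene with C1 double-bonded to C6. Two bonds form: C4-C1 joins the nitrone carbon to one alkene carbon, and O5-C6 joins the nitrone oxygen to the other. C4-N9 drops to a single bond, and C1-C6 drops to a single bond in the same step. In the product, N9, C4, C1, C6 and O5 make up a ring of five atoms, and the formal charges on N9 and O5 are gone.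

The forecaster reasoned that the symmetry of partner B should make the two forming bonds nearly equal in length. It expected C4-C1 to be the shorter of them, because it mistook C4 for the larger and more nucleophilic terminus (in a nitrone the nucleophilic end is the oxygen) and because the carbon-carbon bond should be the stronger one made. The forecaster reasoned that trading two pi bonds for two new single bonds in a five-membered ring would be quite exothermic, and that the transition state should therefore come early. The forecaster expected the methylene with the ester group to act mainly as a mildly electron-withdrawing alkyl group outside the conjugation of the nitrone. It reasoned that partner B would bring no substituents to polarize the interaction. The forecaster concluded that distortion of the two fragments into the bonding geometry should govern the barrier, and that frontier-orbital interaction would count for less.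

Now the calculation. The path runs in one stage, across a saddle point that has a single imaginary frequency of 398i cm-1. At that point the reacting atoms form a ring of five atoms. The mode moves both new bonds: C4-C1 makes up 67% of the stretching of the two forming bonds in the imaginary mode, and O5-C6 makes up 33% of the stretching of the two forming bonds in the imaginary mode.

The optimised structure has a C4-C1 distance of 2.18 Å at the transition state. The forecast of 2.20 Å for C4-C1 turned out 0.02 Å too long, which counts as a hit. The bond from the nitrone oxygen comes next, with an O5-C6 distance of 2.18 Å. The forecast of 2.30 Å for O5-C6 turned out 0.12 Å too long, which counts as a hit. For comparison, the path ends with a C4-C1 distance of 1.54 Å at the product end of the path and an O5-C6 distance of 1.44 Å.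

Lengths are one measure, and electron sharing is another. The bond orders are of Wiberg's kind, in the IAO basis and the charges are IAO charges, at B3LYP-D3(BJ)/def2-SVP. How far have the bonds come at the saddle point? The two new bonds stand at a C4-C1 bond order of 0.38 at the transition state and an O5-C6 bond order of 0.32. The bonds that the partners bring with them show a C4-N9 bond order of 1.37, a C1-C6 bond order of 1.59 and an N9-O5 bond order of 1.22. Set against both ends of the path, C4-C1 has made 39% of its change in bond order, and O5-C6 has made 34% of its change in bond order. On average the two forming bonds stand at 36% of their change in bond order, and the calculation assigns the pair a synchronicity of 0.93 at the transition state. The blind forecast that the transition state would be early holds: this is an early transition state.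

The energies remain. Unless something else is named, barriers are counted from the complex of the two partners and given in electronic energy, in the gas phase, at ωB97M-V/def2-TZVP//B3LYP-D3(BJ)/def2-SVP. Across the whole step the calculation gives a -34.4 kcal/mol reaction energy in electronic energy between the minima at the two ends of the path at ωB97M-V/def2-TZVP//B3LYP-D3(BJ)/def2-SVP in the gas phase. As for the frontier orbitals of the two partners, the gap from the HOMO of partner B to the LUMO of partner A at B3LYP-D3(BJ)/def2-SVP, 6.8 eV, is larger than the gap from the HOMO of partner A to the LUMO of partner B at B3LYP-D3(BJ)/def2-SVP, 6.2 eV.

The climb to the saddle point can be divided into the cost of deforming each partner and the interaction between the deformed pair. The 13.8 kcal/mol of electronic energy to distort partner A, the 5.8 kcal/mol of electronic energy to distort partner B and the electronic interaction energy of -13.7 kcal/mol between them add up to the barrier of 5.9 kcal/mol in electronic energy above the separated molecules at B3LYP-D3(BJ)/def2-SVP in the gas phase. The step itself, with the convention stated above, carries a barrier that comes to 13.7 kcal/mol in electronic energy above the complex of the two partners at ωB97M-V/def2-TZVP//B3LYP-D3(BJ)/def2-SVP in the gas phase. The blind forecast of 14.0 kcal/mol for the barrier in electronic energy above the complex of the two partners at ωB97M-V/def2-TZVP//B3LYP-D3(BJ)/def2-SVP in the gas phase turned out 0.3 kcal/mol too high, which counts as a hit.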